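The forecaster could see the structures and the bonds that change. It could see no number from the calculation. I start where it started, with the step as drawn: `C[Si](C)(C)[N:6]=[N+:3]=[N-:7].C[C:5]#[C:8]c1ncco1>>C[Si](C)(C)[n:6]1[n:3][n:7][c:8](-c2ncco2)[c:5]1C`. The step drawn here, read from left to right, is a 1,3-dipolar cycloaddition of an azide to an alkyne. Partner A is `C[Si](C)(C)[N:6]=[N+:3]=[N-:7]`, which bears N3, N6 and N7, and partner B is `C[C:5]#[C:8]c1ncco1`, which bears C5 and C8.

I read the drawing slowly. N6 carries the trimethylsilyl group. N3 sits in the middle of the azide chain, and N7 is its free end. C5 carries a methyl group. C8 carries the oxazole ring. Two bonds form, N6-C5 and N7-C8. The product has a new ring of five atoms.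

What would someone expect from this alone? The forecaster mistook N7 for the more nucleophilic end, which in an azide is the substituted nitrogen, here N6. It reasoned that the oxazole ring would pull density from the alkyne, and wrongly took this to make C8 the better electrophilic carbon, when such a pull makes the far carbon, C5, the better one. On those mistaken premises, N7-C8 should be the shorter and more developed of the two new bonds at the saddle point. The forecaster thought that the silyl group on N6 and the methyl group on C5 would leave N6-C5 lagging and longer. The forecaster pictured both bonds still far from their final lengths and both partners already distorted. Such a transition state should sit midway along the path. The forecaster reasoned that bending the azide and distorting the alkyne would cost energy. It expected a wide orbital gap between the partners to add to that cost. It expected the oxazole ring to give some of it back.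

Now I turn to the calculation, and I commit to the geometry before anything else. I take the forming bonds one at a time. The saddle point has an N6-C5 distance of 2.17 Å at the transition state. The forecast of 2.32 Å for N6-C5 proved 0.15 Å too long, which counts as a hit. The second forming bond comes out with an N7-C8 distance of 2.18 Å. The forecast of 2.15 Å for N7-C8 proved 0.03 Å too short, which counts as a hit. How far must these two travel? The finished ring shows an N6-C5 distance of 1.36 Å at the product end of the path and an N7-C8 distance of 1.37 Å.

I want a second measure of the bonds. The charges are IAO charges and the bond orders are of Wiberg's kind, in the IAO basis, at B3LYP-D3(BJ)/def2-SVP. The new bonds show a bond order of 0.30 for N6-C5 at the transition state and a bond order of 0.29 for N7-C8. In the azide chain I read a bond order of 1.49 for N6-N3 and a bond order of 2.12 for N3-N7. Between the alkyne carbons stands a bond order of 2.37 for C5-C8. The calculation assigns a synchronicity of 0.99 at the transition state. The two forming bonds have made 23% of their change in bond order on average at the transition state. The blind forecast that the transition state would be central does not hold: the transition state is early.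

How do the bonds move along the path? Along the path the bonds change in one stage. And the charge? Partner A has given up 0.04 e of charge at the transition state. Partner B has taken up 0.04 e of charge at the transition state.

That settles the structure, so I go on to the energy. Unless the sentence names something else, read every energy as electronic energy at ωB97M-V/def2-TZVP on geometries from B3LYP-D3(BJ)/def2-SVP in the gas phase and every barrier as measured from the complex of the two partners. I take the two ends of the path ahead of the climb. Here I have a reaction energy that comes to -62.3 kcal/mol between the minima at the two ends of the path, in electronic energy at ωB97M-V/def2-TZVP//B3LYP-D3(BJ)/def2-SVP in the gas phase. The climb comes next. On the geometries optimised at B3LYP-D3(BJ)/def2-SVP, the saddle point's and those of the minima on both sides, the barrier in electronic energy above the complex of the two partners in the gas phase comes to 27.6 kcal/mol at B3LYP-D3(BJ)/def2-SVP, 26.1 kcal/mol at B3LYP/6-31G(d), 30.5 kcal/mol at M06-2X/6-311+G(d,p), 30.8 kcal/mol at ωB97X-D/6-311+G(d,p) and 29.8 kcal/mol at ωB97M-V/def2-TZVP. The blind forecast of 27.0 kcal/mol for the barrier in electronic energy above the complex of the two partners at ωB97M-V/def2-TZVP//B3LYP-D3(BJ)/def2-SVP in the gas phase proved 2.8 kcal/mol too low.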